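What has to be broken and what has to be made in `C[Si](C)(C)C[C:1]1=[CH:2][CH2:3][S:5][CH:9]=[CH:4]1>>C[Si](C)(C)C/[C:1]([CH:2]=[CH2:3])=[CH:4]/[CH:9]=[S:5]`? S5-C3 breaks, and no bond forms between atoms that were unconnected. Along the chain of atoms, S5-C9 rises to a double bond, C3-C2 rises to a double bond and C1-C4 rises to a double bond, while C2-C1 drops to a single bond and C4-C9 drops to a single bond. The ring as drawn has six atoms: C1, C2, C3, S5, C9 and C4. A trimethylsilylmethyl group stands on C1. As drawn, from left to right, this step is a six-electron ring opening of a 2H-thiopyran, in which the bond from sulfur to the saturated ring carbon breaks, to an open-chain thiocarbonyl compound with a cis middle double bond.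

Two things have to be known about this step: how high its barrier is, and how far that number differs from one level of theory to another. Where does the structure of the saddle point come from? The saddle point and the minima on both sides were optimised at B3LYP-D3(BJ)/def2-SVP, and each other level named here is a single point on those geometries. What, then, does the geometry's own level say? Unless something else is named, barriers are counted from the reactant at its lowest located minimum and given in electronic energy, in the gas phase, at B3LYP-D3(BJ)/def2-SVP. The climb to the saddle point comes out as a barrier that comes to 22.6 kcal/mol above the reactant at its lowest located minimum, in electronic energy at B3LYP-D3(BJ)/def2-SVP in the gas phase. Between the two ends of the path, the calculation has a 12.5 kcal/mol reaction energy between the reactant and the product, each at its lowest located minimum, in electronic energy at B3LYP-D3(BJ)/def2-SVP in the gas phase.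

What becomes of these numbers when the structures stay as they are and the level changes? The careful course is to change one thing at a time, so the basis set stays and the functional changes: what does PBE0-D3(BJ)/def2-SVP say? The single point there yields a barrier that comes to 26.8 kcal/mol above the reactant at its lowest located minimum, in electronic energy at PBE0-D3(BJ)/def2-SVP//B3LYP-D3(BJ)/def2-SVP in the gas phase. For the two ends of the path it yields a 17.6 kcal/mol reaction energy between the reactant and the product, each at its lowest located minimum, in electronic energy at PBE0-D3(BJ)/def2-SVP//B3LYP-D3(BJ)/def2-SVP in the gas phase. How large is the shift? With B3LYP-D3(BJ)/def2-SVP as the reference, PBE0-D3(BJ)/def2-SVP//B3LYP-D3(BJ)/def2-SVP gives a barrier, counted from the reactant at its lowest located minimum, that is 4.2 kcal/mol higher, in electronic energy in the gas phase.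

Does a further functional on that basis set give the same answer? What of ωB97X-D/def2-SVP? Its single point brings a barrier that comes to 28.7 kcal/mol above the reactant at its lowest located minimum, in electronic energy at ωB97X-D/def2-SVP//B3LYP-D3(BJ)/def2-SVP in the gas phase. The two ends of the path stand at a 16.9 kcal/mol reaction energy between the reactant and the product, each at its lowest located minimum, in electronic energy at ωB97X-D/def2-SVP//B3LYP-D3(BJ)/def2-SVP in the gas phase. Measured against the reference, with B3LYP-D3(BJ)/def2-SVP as the reference, ωB97X-D/def2-SVP//B3LYP-D3(BJ)/def2-SVP gives a barrier, counted from the reactant at its lowest located minimum, that is 6.1 kcal/mol higher, in electronic energy in the gas phase.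

Now the other variable: what happens if the functional stays and the basis set changes, as in PBE0-D3(BJ)/def2-TZVP? Here the calculation arrives at a barrier that comes to 27.6 kcal/mol above the reactant at its lowest located minimum, in electronic energy at PBE0-D3(BJ)/def2-TZVP//B3LYP-D3(BJ)/def2-SVP in the gas phase. Its figure for the two ends of the path is a 17.6 kcal/mol reaction energy between the reactant and the product, each at its lowest located minimum, in electronic energy at PBE0-D3(BJ)/def2-TZVP//B3LYP-D3(BJ)/def2-SVP in the gas phase. The shift needs stating as well. With B3LYP-D3(BJ)/def2-SVP as the reference, PBE0-D3(BJ)/def2-TZVP//B3LYP-D3(BJ)/def2-SVP gives a barrier, counted from the reactant at its lowest located minimum, that is 5.0 kcal/mol higher, in electronic energy in the gas phase.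

One level remains, and it differs from the reference in functional and basis set alike. What does M06-2X/6-311+G(d,p) say of the saddle point? Its single point yields a barrier that comes to 27.8 kcal/mol above the reactant at its lowest located minimum, in electronic energy at M06-2X/6-311+G(d,p)//B3LYP-D3(BJ)/def2-SVP in the gas phase. The two ends of the path come to a 15.3 kcal/mol reaction energy between the reactant and the product, each at its lowest located minimum, in electronic energy at M06-2X/6-311+G(d,p)//B3LYP-D3(BJ)/def2-SVP in the gas phase. The last question is the size of the shift. With B3LYP-D3(BJ)/def2-SVP as the reference, M06-2X/6-311+G(d,p)//B3LYP-D3(BJ)/def2-SVP gives a barrier, counted from the reactant at its lowest located minimum, that is 5.2 kcal/mol higher, in electronic energy in the gas phase.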